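`C[C@H:6](C=O)[CH2:1][N+:9](C)(C)[O-:7]`

Four things have to happen in this step: H6-O7 forms, H6-C6 breaks, C1-N9 breaks, and C6-C1 rises to a double bond. What do the structures allow us to say before any energy is named? The reactant is `C[C@H:6](C=O)[CH2:1][N+:9](C)(C)[O-:7]`. N9 carries the positive formal charge, two methyl groups and O7, and O7 carries the negative formal charge. C1 links N9 to C6, and C6 holds H6, a methyl group and the aldehyde group. Walking along the bonds from O7 to H6 means passing N9, C1 and C6. The products are `[CH2:1]=[C:6](C)C=O` and `C[N:9](C)[OH:7]`, and the second of them has the former H6 on O7.

The saddle point was located at B3LYP-D3(BJ)/def2-SVP, and the calculation has its aldehyde carbonyl group s-cis to the forming C6-C1 double bond. The minima on both sides were optimised at that level as well, and every other level is a single point on those geometries. Two things remain open. How high is the barrier at each level? And what separates the two sides at each level?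

Before any figure can be trusted, its terms need stating: barriers are counted from the reactant at its lowest located minimum; unless something else is named they are given in electronic energy, in the gas phase, at B3LYP-D3(BJ)/def2-SVP. On those terms the step has a barrier of 8.7 kcal/mol in electronic energy above the reactant at its lowest located minimum at B3LYP-D3(BJ)/def2-SVP in the gas phase. A sceptic takes this as one level's answer and asks the four others in turn. The first of them gives a barrier of 11.9 kcal/mol in electronic energy above the reactant at its lowest located minimum at B3LYP-D3(BJ)/6-31G(d)//B3LYP-D3(BJ)/def2-SVP in the gas phase. The second gives a barrier of 12.9 kcal/mol in electronic energy above the reactant at its lowest located minimum at M06-2X/6-31G(d)//B3LYP-D3(BJ)/def2-SVP in the gas phase. From the third comes a barrier of 12.4 kcal/mol in electronic energy above the reactant at its lowest located minimum at ωB97M-V/def2-TZVP//B3LYP-D3(BJ)/def2-SVP in the gas phase. The fourth brings a barrier of 11.1 kcal/mol in electronic energy above the reactant at its lowest located minimum at ωB97X-D/def2-TZVP//B3LYP-D3(BJ)/def2-SVP in the gas phase.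

What, then, lies between the two sides of the step? The calculation assigns it a 3.8 kcal/mol reaction energy in electronic energy between the separate, relaxed molecules of the two sides at B3LYP-D3(BJ)/def2-SVP in the gas phase. The same question put to the next level brings a 6.6 kcal/mol reaction energy in electronic energy between the separate, relaxed molecules of the two sides at B3LYP-D3(BJ)/6-31G(d)//B3LYP-D3(BJ)/def2-SVP in the gas phase. Asked again, the step shows an 8.2 kcal/mol reaction energy in electronic energy between the separate, relaxed molecules of the two sides at M06-2X/6-31G(d)//B3LYP-D3(BJ)/def2-SVP in the gas phase. The next answer is a 3.2 kcal/mol reaction energy in electronic energy between the separate, relaxed molecules of the two sides at ωB97M-V/def2-TZVP//B3LYP-D3(BJ)/def2-SVP in the gas phase. The remaining level assigns a 2.1 kcal/mol reaction energy in electronic energy between the separate, relaxed molecules of the two sides at ωB97X-D/def2-TZVP//B3LYP-D3(BJ)/def2-SVP in the gas phase.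

One measurement of distance is still missing: how far does each barrier stand from the one at the geometry's own level? Taking the levels in the same order settles that for this saddle point. To begin, in electronic energy in the gas phase, the change from B3LYP-D3(BJ)/def2-SVP to B3LYP-D3(BJ)/6-31G(d)//B3LYP-D3(BJ)/def2-SVP raises the barrier, counted from the reactant at its lowest located minimum, by 3.2 kcal/mol. Next, in electronic energy in the gas phase, the change from B3LYP-D3(BJ)/def2-SVP to M06-2X/6-31G(d)//B3LYP-D3(BJ)/def2-SVP raises the barrier, counted from the reactant at its lowest located minimum, by 4.2 kcal/mol. The third case needs its own figure too: in electronic energy in the gas phase, the change from B3LYP-D3(BJ)/def2-SVP to ωB97M-V/def2-TZVP//B3LYP-D3(BJ)/def2-SVP raises the barrier, counted from the reactant at its lowest located minimum, by 3.7 kcal/mol. And for the remaining level, in electronic energy in the gas phase, the change from B3LYP-D3(BJ)/def2-SVP to ωB97X-D/def2-TZVP//B3LYP-D3(BJ)/def2-SVP raises the barrier, counted from the reactant at its lowest located minimum, by 2.4 kcal/mol.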